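A forecaster saw only the drawn structures and the list of bonds that change; it saw no barrier, no length and no charge from the calculation. The reaction as drawn is `CC(=O)[C:2]1([OH:1])[NH:10][CH:5]1C.[O:4]=[CH2:6]>>CC(=O)[C:2](=[O:1])[NH:10][CH:5](C)[CH2:6][OH:4]`. Partner A is `CC(=O)[C:2]1([OH:1])[NH:10][CH:5]1C`, which bears O1, C2, H1, C5 and N10, and partner B is `[CH2:6]=[O:4]`, which bears O4 and C6. Partner A contains a three-membered ring of C2, C5 and N10. C2 bears the hydroxyl group with O1 and H1 and also an acetyl group, while C5 bears a methyl group. Partner B holds the double bond C6-O4. Two bonds form, C5-C6 and O4-H1, and two break, C5-C2 and O1-H1. C2-O1 rises to a double bond and C6-O4 drops to a single bond. The ring opens, so the product is an open chain in which N10 stays attached to both C2 and C5.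

The forecaster pictured one concerted transfer through a cyclic array of six centres. C5-C2 would open and, the forecaster mistakenly thought, its electrons would build the new double bond at C2; they go with C5, and O1 supplies the pair for that double bond. H1 would pass from O1 to O4, and C5 would attack C6 with carbanion-like character. The forecaster reasoned that the ring bond would be weak and bent and that opening it would release much energy. It expected conjugation with the acetyl group to help the new carbonyl at C2. It also thought that formaldehyde would be a small and electrophilic partner. The forecaster reasoned as well that assembling a rigid ring and a separate partner into one cycle would resist the reaction. It judged that N10 and the methyl group would give C5 only limited support. The forecaster concluded that the barrier would have to reflect both sets of features. At the transition state it expected C5-C6 to be partly formed and O1-H1 to be stretched by a partly transferred hydrogen. The forecaster thought that an exothermic reaction would still demand the reorganisation of four bonds at once, and it concluded that the transition state would be central.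

The energies come next. The level is ωB97M-V/def2-TZVP//B3LYP-D3(BJ)/def2-SVP in the gas phase and the energies are given in electronic energy, unless something else is named; a barrier is counted from the complex of the two partners. For the overall change the calculation gives a reaction energy in electronic energy between the minima at the two ends of the path at ωB97M-V/def2-TZVP//B3LYP-D3(BJ)/def2-SVP in the gas phase that comes to -48.1 kcal/mol. The climb to the saddle point comes out as a barrier of 34.2 kcal/mol in electronic energy above the complex of the two partners at ωB97M-V/def2-TZVP//B3LYP-D3(BJ)/def2-SVP in the gas phase. The blind forecast of 28.0 kcal/mol for the barrier in electronic energy above the complex of the two partners at ωB97M-V/def2-TZVP//B3LYP-D3(BJ)/def2-SVP in the gas phase came out 6.2 kcal/mol too low.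

The geometry of that saddle point is the next question. The path has a single stage, and the optimised structure has a single imaginary frequency of 1170i cm-1. Of the stretching of the four forming and breaking bonds in the imaginary mode, O4-H1 makes up 51%, and of the stretching of the four forming and breaking bonds in the imaginary mode, O1-H1 makes up 47%. The bond that joins the partners comes into view with C5-C6 measuring 1.54 Å at the product end of the path and C5-C6 measuring 2.19 Å at the transition state. The forecast of 2.10 Å for C5-C6 came out 0.09 Å too short, which counts as a hit. The hydroxyl group of partner A starts from O1-H1 measuring 0.97 Å at the reactant end of the path and stands at O1-H1 measuring 1.18 Å at the transition state. The forecast of 1.15 Å for O1-H1 came out 0.03 Å too short, which counts as a hit. The ring bond opens from C5-C2 measuring 1.51 Å at the reactant end of the path to C5-C2 measuring 1.86 Å at the transition state. The bond that H1 makes to the oxygen of partner B shows O4-H1 measuring 1.21 Å and O4-H1 measuring 0.98 Å at the product end of the path.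

What do the electrons do at this geometry? The bond orders are of Wiberg's kind, in the IAO basis and the charges are IAO charges, at B3LYP-D3(BJ)/def2-SVP. Between the four bonds that form and break, the bond order of C5-C6 at the transition state, 0.39, and that of O4-H1, 0.42, are about the same, and the bond order of C5-C2 at the transition state, 0.44, and that of O1-H1, 0.45, are about the same. The three remaining bonds of the list show a C2-O1 bond order of 1.31 at the transition state, a C6-O4 bond order of 1.39 and an N10-C2 bond order of 1.00. Charge moves between the partners: partner A has given up 0.19 e of charge at the transition state, and partner B has taken up 0.19 e of charge at the transition state. The oxygen of partner B carries a charge of -0.34 e on O4 at the reactant end of the path and a charge of -0.46 e on O4 at the transition state. Its carbon carries a charge of 0.16 e on C6 at the reactant end of the path and a charge of 0.05 e on C6 at the transition state. On the other side of the cycle stand a charge of 0.23 e on C2 at the reactant end of the path and a charge of 0.33 e on C2 at the transition state.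

How far has each bond come? C5-C6 stands at 40% of its change in bond order, and O4-H1 stands at 49% of its change in bond order. C5-C2 stands at 51% of its change in bond order, and O1-H1 stands at 50% of its change in bond order. At the transition state, O4-H1, C5-C2 and O1-H1 are about equally far along. On average the four forming and breaking bonds stand at 47% of their change in bond order at the transition state, with a synchronicity of 0.95 at the transition state. The blind forecast that the transition state would be central holds: the transition state is central.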